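`C=[C:8]([N:4]=[C:2](C)C)[O:3]C`

In the reactant, C8 bears a methoxy group through O3 and a terminal methylene group, C2 bears two methyl groups, and N4 stands between these two carbons, as drawn in `C=[C:8]([N:4]=[C:2](C)C)[O:3]C>>C=[C:8]=[N:4][C:2](C)(C)[O:3]C`. This step is classed by the bonds that change in it: a carbon-oxygen bond forms, a carbon-oxygen bond breaks, a carbon-nitrogen single bond becomes a double bond and a carbon-nitrogen double bond becomes a single bond; the other members are steps that start from one molecule, taken from a public data set and computed anew, that share this pattern. In the steps of one class the same bonds change and the same ones share an atom; the members have at most 9 non-hydrogen atoms. The reactant is a neutral, acyclic molecule with two double bonds, one from the methylene carbon to C8 and one from N4 to C2, joined through the single bond C8-N4. Neither C8 nor C2 carries a hydrogen, and each has three neighbours as drawn. N4 has two neighbours and carries no hydrogen. O3 has two neighbours as well, C8 and the carbon of its methyl group. In the step, the new bond C2-O3 forms and C8-O3 breaks. C2-N4 drops to a single bond, and C8-N4 rises to a double bond. At the saddle point, C2, O3, C8 and N4 make up a ring of four atoms. The product has two adjacent double bonds that meet at C8, one to the methylene carbon and one to N4; C2 now bears N4, O3 and two methyl groups through four single bonds. Both barriers count from the minimum at the reactant end of the path, at B3LYP-D3(BJ)/def2-SVP in the gas phase, with geometries and harmonic frequencies of that level; in this class one molecule passes through the saddle point. No vibration is ever at rest; what all of them keep at absolute zero is the zero-point energy, and its change enters the barrier. With zero-point energy the barrier of this step reads 55.0 kcal/mol, in electronic energy 57.0 kcal/mol: they differ by the correction, -2.0 kcal/mol. In the 66 steps counted for this class the median correction is -2.2 kcal/mol, four in five from -2.8 kcal/mol to -1.3 kcal/mol; this step's correction lies inside that range. A margin of 0.9 kcal/mol around the electronic barrier less 2.2 kcal/mol took in at least four in five of these steps: keep it for a further step. The rule's answer for this step is 54.8 kcal/mol, the calculated barrier 55.0 kcal/mol; they part by 0.2 kcal/mol: inside the margin.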